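`C[C:9]1=[C:6](c2cccc(C#N)c2)[CH2:7]S[CH2:3]1>>C[c:9]1[c:6](-c2cccc(C#N)c2)[cH:7]s[cH:3]1.[H][H]`

`C[C:9]1=[C:6](Cl)[CH2:7]S[CH2:3]1>>C[c:9]1[c:6](Cl)[cH:7]s[cH:3]1.[H][H]`

As drawn, from left to right, either reaction is a loss of dihydrogen from a five-membered ring (a 1,4-elimination across the ring).

The 3-cyanophenyl member and the chloro member share one ring skeleton and one set of reacting atoms. Each reactant is a dihydrothiophene, a five-membered ring of four carbons and one sulfur, with one double bond in the ring and a methyl group on one alkene carbon. Sulfur is bonded to two methylene carbons, C3 and C7; C3 is joined to C9 and C7 to C6, and C9 and C6 are the alkene carbons, with the methyl group on C9. Two bonds break, H7-C7 and C3-H3, and one forms, H7-H3, so one hydrogen from each methylene carbon leaves as dihydrogen. In the ring, C7-C6 and C9-C3 each rise to a double bond, and C6-C9 drops to a single bond. The one group that differs stands on C6: a 3-cyanophenyl ring in the 3-cyanophenyl member, a chlorine atom in the chloro member. C6 holds no hydrogen of its own; it is bonded directly to C7, which gives up H7, and lies two bonds from C3, which gives up H3. The products are dihydrogen and a thiophene with the methyl group on C9 and the varied group on C6.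

Which barrier is the lower is said only for gaps over 1.0 kcal/mol; the geometries come from B3LYP-D3(BJ)/def2-SVP for both kinds of energy, the harmonic frequencies from the same level; the numbers compared are barriers at B3LYP-D3(BJ)/def2-SVP in the gas phase; for either member a barrier is the height above the reactant at its lowest located minimum; 298.15 K and 1 atm, ideal gas, are the conditions of the free energies.

For the 3-cyanophenyl member the barrier in electronic energy is 59.3 kcal/mol, for the chloro member it is 62.1 kcal/mol, a gap of 2.8 kcal/mol with the 3-cyanophenyl member as the lower.

In free energy the calculation gives 55.5 kcal/mol for the 3-cyanophenyl member and 57.6 kcal/mol for the chloro member: the 3-cyanophenyl member has the lower barrier, by 2.1 kcal/mol.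

The 3-cyanophenyl member's barrier moves by -3.8 kcal/mol from electronic energy to free energy, the chloro member's by -4.5 kcal/mol; with its sign, as the chloro member's barrier less the 3-cyanophenyl member's, the gap reads +2.8 kcal/mol and then +2.1 kcal/mol: a move of 0.7 kcal/mol.

With 245 pairs of 213 reactions of this class counted, the same change of the kind of energy moves a barrier by 4.0 kcal/mol in the median and a pair's gap by 0.3 kcal/mol, sizes without sign; eight of ten gaps move by 0.6 kcal/mol or less; the order that is called in electronic energy, in 72 pairs, stands in free energy in 52, is turned round in none and is too close to call in 20; the count takes in this pair too.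

As for a further pair of this class, what the gap is in electronic energy serves as the estimate in free energy, and eight of ten stay within 0.6 kcal/mol of that; against a gap's 0.3 kcal/mol, a barrier's own median move is 4.0 kcal/mol: twice as much or more; the 0.6 kcal/mol comes from the spread of the gaps' moves and says nothing of the error of the harmonic treatment.

For this pair the gap's move is 0.7 kcal/mol: beyond the 0.6 kcal/mol that covers eight cases of ten; and the order stands: the lower barrier is the 3-cyanophenyl member's in electronic energy and in free energy.

How often such an estimate holds was counted on some computed cases of the class; for further cases it may hold less often.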